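Two partners meet the same dipole, `[CH2:4]=[N+:7]=[N-:6]`, whose end atoms are C4 and N6. In the nitro member the alkene is `C/[CH:2]=[CH:1]/[N+](=O)[O-]`; in the methyl member it is `C/[CH:2]=[CH:1]/C`. C2 carries a methyl group in both, and the group on C1 is the one that varies: a nitro group in one member, a methyl group in the other. Two bonds form, C4-C2 and N6-C1, so a ring of five atoms closes through C1, C2, C4, N7 and N6. C2-C1 drops to a single bond, and C4-N7 drops to a single bond as well. The varied group sits directly on an atom that gains a bond.

What should this one swap do to the barrier? From the structures one would expect diazomethane to attack through C4 as a nucleophilic dipole. The forecaster reasoned that a nitro group on C1 would lower the unoccupied orbital of the alkene and polarize its double bond. It expected C4 to be drawn to C2 and N6 to close on C1. The forecaster argued that charge transfer into the alkene would stabilize that transition state. The methyl partner should be a poor electrophile with no such polarization to help the dipole. The forecaster concluded that the nitro member would have the lower barrier. It judged how wide the gap between the two barriers would be as well.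

The level is ωB97M-V/def2-TZVP//B3LYP-D3(BJ)/def2-SVP in the gas phase and the energies are given in electronic energy, unless something else is named; a barrier is counted from the separated molecules. The blind forecast that the nitro member would have the lower barrier holds: the barrier in electronic energy above the separated molecules at ωB97M-V/def2-TZVP//B3LYP-D3(BJ)/def2-SVP in the gas phase for the nitro member, 10.5 kcal/mol, is lower than that for the methyl member, 19.0 kcal/mol. On the width of the gap, the blind forecast of 8.0 kcal/mol for the gap by which the nitro member would lie below the other, both barriers taken in electronic energy above the separated molecules at ωB97M-V/def2-TZVP//B3LYP-D3(BJ)/def2-SVP in the gas phase, came out 0.5 kcal/mol too small, which counts as a hit. In the calculation, the barrier in electronic energy above the separated molecules at ωB97M-V/def2-TZVP//B3LYP-D3(BJ)/def2-SVP in the gas phase of the nitro member lies 8.5 kcal/mol below that of the methyl member.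

What happens at the carbon that bears the varied group? The bond to ask about is N6-C1. By bond order is meant the Wiberg bond order in the IAO basis, at B3LYP-D3(BJ)/def2-SVP. At that bond, the share of its change in bond order that N6-C1 has made at the transition state of the nitro member, 21%, is smaller than that at the transition state of the methyl member, 30%.

And the other end of the dipole? C2 carries the same methyl group in both members, and the new bond there is C4-C2. For this bond, the share of its change in bond order that C4-C2 has made at the transition state of the methyl member, 36%, is smaller than that at the transition state of the nitro member, 42%. At the transition state of the nitro member, C4-C2 is further along than N6-C1.

How far have the two bonds come on the whole, and how evenly do they change? The mean share of their change in bond order that the two forming bonds have made at the transition state of the methyl member, 33%, and that at the transition state of the nitro member, 31%, are about the same. For the evenness of the change, the synchronicity at the transition state of the nitro member, 0.66, is smaller than that at the transition state of the methyl member, 0.91. Along the path, the transition state is early in both members.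

Where does the step end? The nitro member ends at `C[C@@H]1CN=N[C@H]1[N+](=O)[O-]`, the methyl member at `C[C@H]1CN=N[C@@H]1C`. For the energy of these end points, the reaction energy in electronic energy between the separate, relaxed molecules of the two sides at ωB97M-V/def2-TZVP//B3LYP-D3(BJ)/def2-SVP in the gas phase for the methyl member, -38.8 kcal/mol, is lower than that for the nitro member, -35.7 kcal/mol.

How far does the effect on the barrier hang on the level? For the computed barriers, the barrier in electronic energy above the separated molecules at B3LYP-D3(BJ)/def2-SVP in the gas phase for the nitro member, 7.1 kcal/mol, is lower than that for the methyl member, 15.4 kcal/mol.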